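`O=Cc1c[nH]c(-c2nc([CH:6]=[O:2])c[nH]2)n1.[MnH:3]<-1<-2(<-[C-]#[O+])(<-[C-]#[O+])<-[P](CC[NH:1]1CC[P:7]2(c1ccccc1)c1ccccc1)(c1ccccc1)c1ccccc1`

The hydride H3 sits on Mn3, beside the pincer nitrogen N1, which carries H1. The phosphorus P7 also holds Mn3, and phenyl groups sit on it. Here is the whole step, start to end: `O=Cc1c[nH]c(-c2nc([CH:6]=[O:2])c[nH]2)n1.[MnH:3]<-1<-2(<-[C-]#[O+])(<-[C-]#[O+])<-[P](CC[NH:1]1CC[P:7]2(c1ccccc1)c1ccccc1)(c1ccccc1)c1ccccc1>>[Mn+:3]<-1<-2(<-[P](c3ccccc3)(CC[NH:1]1CC[P:7]2(c1ccccc1)c1ccccc1)c1ccccc1)(<-[C-]#[O+])<-[C-]#[O+].O=Cc1c[nH]c(-c2nc([CH2:6][O-:2])c[nH]2)n1`. What happens here is the shift of a hydride from a pincer complex of manganese to a carbonyl group, as far as the ion pair. In the starting complex Mn3 carries two carbon monoxide ligands and an amine pincer with two diphenylphosphino arms. Ethylene bridges tie N1 to each phosphorus arm, and the metal sits inside that pincer grip. The partner in the drawing is an aldehyde built on a bi-imidazole: the imidazole rings are joined directly, and each ring has its own nitrogen-hydrogen group and its own aldehyde group. The aldehyde that takes part is C6-O2, and the other aldehyde group stays as drawn from start to end. The two molecules form one complex at the start. Both geometries and energies were obtained with the neural network potential OrbMol v2. The atoms to watch are H3, C6, O2, N1 and H1. By the drawing, C6-H3 forms while Mn3-H3 breaks. This is a single step of the cycle, from a complex treated as already formed. In the end drawing Mn3 carries a plus charge and O2 a minus charge, and the carbonyl ligands and the pincer stay in place on the metal.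

The drawing leaves a few things open. Does H3 part from Mn3 completely in the product form? Does H1 stay on N1, and does O2 find it? Do the ions drift apart? How far has H3 travelled at the saddle point? Which spin state do all these structures carry? And how much energy does the shift cost in each direction?

The complex was taken as a singlet at all three points. No bond lengths are given for the start and the end, as too few were checked. Take the moving hydrogen first. C6-H3 is 1.60 Å at the saddle point, and Mn3-H3 is 1.65 Å at the transition state. The hydrogen on the pincer comes next. O2···H1 is 1.81 Å at the saddle point, and N1-H1 is 1.03 Å at the saddle point. Then the carbonyl and the path of H3. O2-C6 is 1.25 Å in the transition structure, and the angle Mn3-H3-C6 measures 153° in the transition state. Then the pincer grip. At the saddle point Mn3-N1 measures 2.13 Å, and at the saddle point Mn3-P7 measures 2.26 Å. Now the product form. It is not drawn, but at the end H3 is still held by Mn3 as well. At the end H1 is still on N1 and holds O2, and the two ions lie together as a pair.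

Energies come last. OrbMol v2 aims to copy ωB97M-V/def2-TZVPD; a small network taught at this level on like steps corrected the electronic energies. Zero-point energy is missing from the electronic energies, and a hydrogen moves in this step. Values are gas-phase electronic energy, measured from the starting minimum. The step takes a climb of 4.8 kcal/mol to the saddle point. The start is one located arrangement of the partners, in one conformer, which need not be the lowest. The step ends 2.2 kcal/mol above its start. The product form then has a return barrier of 2.6 kcal/mol. One barrier of the step, forward or back, is near the error of the method.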